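Every bond stays where it is across this step, and the core goes along for the ride: the benzothiazine ring with its sulfur and its stereocentre, the fluorophenyl sulfonyl group on the ring nitrogen, and the carbinol with its trifluoromethyl groups on the fused benzene ring. Here is the molecule for your notebook: `Fc1ccc(S(N2C[C@@H]([CH2:6][C:1](=[O:3])[N:4]3[CH2:5]C([CH2:2]3)O)Sc3cc(C(C(F)(F)F)(C(F)(F)F)O)ccc32)(=O)=O)cc1`

No bond forms or breaks: this is a rotation around the carbon-nitrogen bond of a tertiary amide. Look at the tail hanging off the stereocentre. C6 is the methylene on that ring carbon, C1 is the carbonyl carbon carrying O3, and N4 is the azetidine nitrogen, with C2 and C5 as its ring neighbours and a hydroxyl on the ring carbon opposite it. C1-N4 is the axis, and the azetidine swings about it as a unit while O3 and C6 stay on C1. OrbMol v2 (a neural network potential) provided both geometries and energies.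

The drawing leaves a few things open. Which of C2 and C5 sits beside O3 at each end? How far does C1-N4 stretch on the way over, and does N4 fold as it goes? What does the crossing cost, and do the two ends sit level?

Start with the ends. In the form it leaves C2 stands on the side of O3, and in the form it reaches C5 does. The torsion O3-C1-N4-C2 passes from about -15° through 53° at the transition state to about 160°. The torsion angle O3-C1-N4-C5 moves from about -165° in the form it leaves to -50° at the saddle and to about 10° in the form it reaches. At the transition state both groups on N4 lean toward O3, one on each face of the carbonyl plane.

Now look at the atoms on the axis. C1-N4 is 1.35 Å in the form it leaves, 1.43 Å at the saddle and 1.35 Å in the form it reaches. The sum of the three bond angles at N4 is 355° in the form it leaves, about 320° in the transition state and 356° in the form it reaches. C1-O3 moves from 1.22 Å through 1.21 Å in the transition structure to 1.22 Å. C1-C6 stands at 1.50 Å at the saddle point, against 1.52 Å in the form it leaves and 1.52 Å in the form it reaches.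

Then the bill. The measure is gas-phase electronic energy, from the first minimum, if nothing else is said. The crossing costs a 16.4 kcal/mol barrier in electronic energy. The path was traced from one initial conformer. The same crossing carries a free energy barrier of 16.3 kcal/mol at 298 K and one atmosphere (low modes after Grimme). The end minus the start comes to 0.3 kcal/mol in electronic energy, and the two count as level. OrbMol v2 aims to copy ωB97M-V in def2-TZVPD. In free energy at 298 K the end lies at 0.6 kcal/mol against the start. Just one of the two ways over the top was followed.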